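`CN(C(=O)CCc1ccccc1)[NH:3]c1c(Cl)cnc[c:5]1[I:1].[Cu:4]<-1([O:2]C)<-[n]2c(-c3cc(C(C)(C)C)cc[n]13)cc(C(C)(C)C)cc2`

On both sides of the step the pyridine ring keeps its chloro group and its hydrazide side chain, whose far nitrogen carries a methyl group and a phenylpropanoyl group. The tert-butyl groups on the two joined pyridine rings of the ligand also remain in place, and the ring nitrogen atoms of that ligand remain on the copper atom Cu4, as does the oxygen O2. The step is drawn as `CN(C(=O)CCc1ccccc1)[NH:3]c1c(Cl)cnc[c:5]1[I:1].[Cu:4]<-1([O:2]C)<-[n]2c(-c3cc(C(C)(C)C)cc[n]13)cc(C(C)(C)C)cc2>>[Cu:4]<-1(<-[n]2ccc(C(C)(C)C)cc2-c2cc(C(C)(C)C)cc[n]12)([c:5]1c([NH:3]N(C)C(=O)CCc2ccccc2)c(cnc1)Cl)([O:2]C)[I:1]`. The neural network potential OrbMol v2 provided the structures and energies. At the start Cu4 carries di-tert-butylbipyridine and methoxide. The ring carbon C5 carries the iodine atom I1, and the neighbouring ring carbon carries the hydrazide nitrogen that holds the hydrogen H3. What happens here is the cleavage of an aryl-halogen bond at a neutral copper complex, an oxidative addition. In the drawing Cu4-C5 and Cu4-I1 form, and C5-I1 breaks. After the step Cu4 carries C5, I1, O2 and both ligand nitrogens, while H3 remains on its hydrazide nitrogen.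

The drawing leaves several questions open. Do the two partners begin as separate molecules or as one unit? Is the aryl halide attached to Cu4 at the outset? Which spin state do the three points carry? How far has C5-I1 stretched at the transition state? Do H3 and O2 come together along the way? How high does the barrier lie, and where does the step end?

At the start the two drawn molecules make up one complex. At the start the aryl halide lies beside the complex and is not bound to Cu4, so the barrier holds its whole approach. The complex was treated as a singlet throughout.

C5-I1 moves from 2.08 Å through 2.35 Å at the saddle to 3.00 Å. Over the same stretch of the path, the metal takes up both atoms of that bond. Cu4-C5 goes from 2.03 Å in the transition state to 1.90 Å after the step, and Cu4-I1 is 2.57 Å in the transition state and 2.47 Å after the step. The angle C5-Cu4-I1 runs from 60° at the saddle to 86° after the step. The angle O2-Cu4-C5 is 103° in the transition structure and 91° after the step. Cu4-O2 moves from 1.94 Å at the saddle point to 1.85 Å after the step. On the side chain, the hydrazide hydrogen takes part as well. The contact H3···O2 is 4.4 Å before the step, 2.6 Å in the transition structure and 2.2 Å after the step.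

OrbMol v2 imitates ωB97M-V/def2-TZVPD, and a small network taught at this level on like steps corrected its electronic energies. The electronic energies hold no zero-point energy. Counting starts at the starting form, in gas-phase electronic energy. The path from the starting complex passes over a barrier that comes to 19.5 kcal/mol. Just one starting conformer and arrangement of the partners was followed. The step ends 11.3 kcal/mol above its start. The same profile gives 8.2 kcal/mol for the reverse step. At the end of this step one nitrogen of the chelating ligand is held only loosely by copper.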